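On seeing `[C@H]1(/[CH:9]=[N:10]/c2ccc(F)cc2)[C@]2(C)CCCC([C@H]2C(=O)C=C1C)(C)C.O=[C:5]([C@H]1[N:1](CCC1)[C:4]1=[CH:6]CCCC1)[OH:11]>>C[C@@]12[C@@H](C(=CC(=O)[C@@H]2C(CCC1)(C)C)C)[C@H:9]([NH:10]c1ccc(F)cc1)[C@@H:6]1/[C:4](CCCC1)=[N+:1]1\[C@H]([C:5](=O)[O-:11])CCC1`, the forecaster reasoned that the acid proton H11 would have to reach N10 early enough to neutralise the negative charge developing there.

The drawing shows an addition of a proline enamine to an imine.

As drawn, C9 and N10 are joined by a double bond in the substrate, and N10 bears the fluorophenyl ring. In the enamine, N1 belongs to the five-membered ring and is bonded to C4, which has a double bond to C6 in the six-membered ring. O11 carries H11 in the acid group at C5. The product has C9-C6 and N10-H11 as new bonds, H11-O11 is lost, N1 carries a positive charge and O11 a negative one.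

How close should the proton come to N10? The forecaster judged the imine nitrogen a fairly good base, with the fluorophenyl ring weakening it slightly. It expected H11 to stand nearer N10 than O11, with the new bond somewhat stretched.

How far should C9-C6 have closed at the saddle point? The forecaster reasoned that this bond should be fairly advanced. The forecaster argued that the framework on the carbon next to C9 would keep it from closing too far.

What should the step cost? The forecaster reasoned that attraction between the two partners would offset much of the intrinsic cost. It expected the framework near C9 and the poorly stabilised separation of charge to leave part of that cost in place.

Now the cost as computed.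

The geometries and energies were computed with a neural network potential, OrbMol v2.

The scale is gas-phase electronic energy, from the isolated molecules, unless said otherwise.

For the whole step the calculation gives a -9.4 kcal/mol reaction energy between the isolated, relaxed molecules of the two sides. For the climb it gives a 13.4 kcal/mol barrier. The blind forecast of 6.0 kcal/mol for the barrier turned out 7.4 kcal/mol too low. The path was traced from one starting conformer.

The next question concerns the bonds, taken one at a time.

Bond orders are of Wiberg's kind, computed with GFN2-xTB.

What separates C9 and C6? The optimised structure has C9-C6 measuring 2.46 Å in the transition state. The guess of 2.05 Å for C9-C6 ended up 0.41 Å too short. The same bond shows a C9-C6 bond order of 0.23. The imine bond beside it shows a C9-N10 bond order of 1.47. On the enamine side the computation finds a C4-C6 bond order of 1.48 and an N1-C4 bond order of 1.30. For comparison with the new bond's length, the computed structures give C9-C6 at 1.57 Å at the product end of the path.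

Where does the proton stand? The bond that breaks appears with H11-O11 of length 0.98 Å at the reactant end of the path, and beside it stands H11-O11 measuring 1.76 Å at the saddle point. Its bond order is given by an H11-O11 bond order of 0.06. The acid group's other change shows in an O11-C5 bond order of 1.42.

That leaves the bond that H11 forms to N10. The calculation reports an N10-H11 bond order of 0.83. Its length in the product is given by N10-H11 measuring 1.02 Å in the path's last minimum. Next to that stands N10-H11 measuring 1.04 Å at the saddle point. The guess of 1.20 Å for N10-H11 was 0.16 Å too long. The potential imitates ωB97M-V in def2-TZVPD. To match DFT on like steps, the energy of the saddle point was lowered by three tenths of a kcal/mol.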